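`C/[N+:6]([CH2-:1])=[CH:4]\c1ccc(F)cc1.OC[C:7]#[CH:3]`

How high is the barrier when this azomethine ylide meets this alkyne, and where on the way does the transition state lie?

Start with the bonds. Two have to be made, C4-C3 and C1-C7, and the drawing has none that breaks outright. Write the reaction out in full: `C/[N+:6]([CH2-:1])=[CH:4]\c1ccc(F)cc1.OC[C:7]#[CH:3]>>C[N:6]1[CH2:1][C:7](CO)=[CH:3][C@H:4]1c1ccc(F)cc1`.

The step drawn here, read from left to right, is a 1,3-dipolar cycloaddition of an azomethine ylide to an alkyne.

Read the left side atom by atom. In the ylide, N6 carries a methyl group and is joined to two carbons. C1 is a methylene end with a formal negative charge, and N6 holds the formal positive charge. C4 is tied to N6 by a double bond, and it carries one hydrogen and a para-fluorophenyl ring. In the alkyne, C3 is the terminal carbon with its hydrogen, and C7 bears the hydroxymethyl group. C3 and C7 share a triple bond.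

Now the right side. The atoms N6, C1, C7, C3 and C4 make up a ring of five atoms, and no formal charges remain. Each end of the ylide has taken one end of the alkyne: C1 is joined to C7, and C4 is joined to C3. C4-N6 drops to a single bond. C3-C7 is a double bond there, and the hydroxymethyl group stays on C7.

Your two questions need energies and bond orders, so we fix the terms. Unless something else is named, barriers are counted from the complex of the two partners and given in electronic energy, in the gas phase, at B3LYP-D3(BJ)/def2-SVP. Also, by bond order is meant the Wiberg bond order in the IAO basis.

How high is the climb? The calculation gives a 2.6 kcal/mol barrier at B3LYP-D3(BJ)/def2-SVP in the gas phase, in electronic energy, above the complex of the two partners, and alongside it a 2.6 kcal/mol barrier at ωB97M-V/def2-TZVP//B3LYP-D3(BJ)/def2-SVP in the gas phase, in electronic energy, above the complex of the two partners.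

Where on the path does the transition state lie? The transition state lies at 25% of the stretch of the path in which the bonds change.

How far have C4-C3 and C1-C7 changed at that point? The two forming bonds have made 18% of their change in bond order at the transition state, on average: by that measure (under 40% early, over 60% late) it is early; where it lies on the way, in per cent of the stretch, is another measure.

The path runs in one stage.

Next look at the pairs C4, C3 and C1, C7: at 50% of the stretch of the path in which the bonds change, the electronic energy at B3LYP-D3(BJ)/def2-SVP in the gas phase is 4.9 kcal/mol below the complex of the two partners, with C4-C3 at 2.18 Å (bond order 0.50), C1-C7 at 2.16 Å (0.52).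

Take the same two pairs once more: at 97% of that stretch the energy is -55.8 kcal/mol, with C4-C3 at 1.63 Å (bond order 0.94), C1-C7 at 1.57 Å (0.96).

At 97% of that stretch the path is not yet at its end: the energy there lies 21.8 kcal/mol above the minimum at the product end of the path.

The whole step comes to a reaction energy of -77.6 kcal/mol at B3LYP-D3(BJ)/def2-SVP in the gas phase, in electronic energy, between the minima at the two ends of the path.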